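Question: which bonds change in `CN(C)C(=O)[CH:9]=[N+:4]=[N-:3].C/[CH:2]=[CH:7]/C=O>>CN(C)C(=O)[C@H:9]1[N:4]=[N:3][C@H:2](C)[C@H:7]1C=O`, and how high is the barrier of this step?

C9 of the diazo compound carries one hydrogen and a dimethylamide group, and a double bond joins it to N4, which is joined by a second double bond to the terminal N3. As drawn, N4 bears a formal positive charge and N3 a formal negative charge. The unsaturated aldehyde has its carbon-carbon double bond between C2 and C7. C2 carries a methyl group, C7 carries the formyl group, and these two groups stand trans across that bond. One molecule thus brings a chain of three atoms, C9, N4 and N3, and the other brings two atoms, C2 and C7.

The product shows how the ends meet. C9 is bonded to C7 and N3 is bonded to C2, so the carbon with the dimethylamide group ends up next to the carbon with the formyl group, and the carbon with the methyl group ends up next to nitrogen. C9-C7 and N3-C2 both form in the same step. C9-N4 drops to a single bond, and C7-C2 drops to a single bond. N4 and N3 are drawn doubly bonded on both sides of the arrow. The product is a five-membered ring with no formal charges, and C9, C2 and C7 are its three stereocentres as drawn. At the saddle point the reacting atoms form a ring of five atoms.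

Energies are electronic, at B3LYP-D3(BJ)/def2-SVP; the barrier is counted from the complex of the two partners; each number in a solvent rests on single points at the gas-phase geometries and is set against the gas phase; 0.5 kcal/mol or less counts as about the same. For this step the calculation finds a barrier of 19.3 kcal/mol in the gas phase. With the conductor-like model, acetonitrile raises the barrier by 0.2 kcal/mol; toluene raises it by 0.1 kcal/mol: both count as about the same as in the gas phase. The carbonyl groups of the dimethylamide and of the formyl group are drawn unchanged on both sides of the arrow. With SMD, acetonitrile leaves the barrier unchanged to the tenth of a kcal/mol; toluene raises it by 0.2 kcal/mol: both count as about the same as in the gas phase. The conductor-like model and SMD lie within 0.5 kcal/mol of each other in the barrier, for each solvent. Charges are IAO charges. The labelled atoms are C9, N4 and N3 of the diazo group and C2 and C7 of the carbon-carbon double bond: at them C9-C7 and N3-C2 form, and C9-N4 and C7-C2 each drop to a single bond. Signs aside, the labelled atoms bear 0.27 e less charge at the transition state than at the reactant end of the path. Of every 100 steps computed alike whose labelled atoms bear over 0.10 e less charge, signs aside, at the transition state, acetonitrile in the conductor-like model lowers the barrier in 31, leaves it about the same in 35 and raises it in 34: this step is one of the 35 with about the same barrier; in SMD acetonitrile leaves this step's barrier about the same.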